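Which bonds change in the step `COC/[CH:1]=[CH:7]/[CH+][CH:8]=[CH2:9]>>COC[C@H:1]1[CH2:9][CH+:8]C=[CH:7]1`, and how high is its barrier? C1 carries one hydrogen and a methoxymethyl group, whose ether oxygen stands two bonds away from C1. C9 is a bare methylene end with two hydrogens and no substituent. C7 and C8 carry one hydrogen each, and the unlabelled carbon between them, also with one hydrogen, bears the formal positive charge. As drawn, from left to right, this step is a 4 pi electrocyclic ring closure of a pentadienyl cation. Read along the chain, the reactant is an open cation of five carbons: a double bond joins C1 to C7, the charged carbon stands next, and another double bond joins C8 to C9. The two chain ends are C1 and C9, and no ring is drawn in the reactant. C9-C1 forms, the one new bond of the step, and it closes the chain into a ring. C7-C1 drops to a single bond, and C9-C8 drops to a single bond. No bond breaks, and the methoxymethyl group comes through the step unchanged. The product `COC[C@@H:1]1[CH:7]=C[CH+:8][CH2:9]1` holds a five-membered ring of carbon atoms. In that ring C1 is a stereocentre bearing hydrogen, the methoxymethyl group, C7 and C9; C9 is a methylene carbon between C1 and C8; C8 now bears the formal positive charge; and the ring's one double bond joins C7 to the formerly charged carbon. Both barriers are electronic energies in the gas phase, counted from the reactant at its lowest located minimum, on geometries from B3LYP-D3(BJ)/def2-SVP. Between B3LYP-D3(BJ)/def2-SVP and ωB97M-V/def2-TZVP this step's barrier moves by -3.1 kcal/mol: from 14.2 kcal/mol to 11.1 kcal/mol. In its class, 87 steps computed alike, the same change comes to -2.1 kcal/mol in the median and to between -4.3 kcal/mol and -0.3 kcal/mol in eight of ten: this step lies inside that span. The barrier at B3LYP-D3(BJ)/def2-SVP with the class's median added came within 2.2 kcal/mol of the barrier at ωB97M-V/def2-TZVP in eight of ten or more of these steps: allow for as much on a next step of the class. For this step the sum is 12.1 kcal/mol and the barrier at ωB97M-V/def2-TZVP 11.1 kcal/mol: 1.0 kcal/mol apart, within the allowance; with nothing added the two barriers lie 3.1 kcal/mol apart; this step is one of the 87 steps counted.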